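Study note, for later. The step: `COC(=O)[c:1]1c(=O)o[cH:8][cH:7][cH:4]1.C/[CH:6]=[CH:9]/C=O>>COC(=O)[C@@:1]12C(=O)O[C@@H:8]([CH:7]=[CH:4]1)[C@H:6](C)[C@H:9]2C=O`.

At first sight the forecaster reasoned that both molecules were short of electrons. It thought the ester group on the ring made that shortage worse. The forecaster expected a mediocre match of frontier orbitals, and it judged the barrier from that.

The step drawn here, read from left to right, is a Diels-Alder reaction of a 2-pyrone with an alkene. Partner A is `COC(=O)[c:1]1[cH:4][cH:7][cH:8]oc1=O`, which bears C1, C4, C7 and C8, and partner B is `C/[CH:6]=[CH:9]/C=O`, which bears C6 and C9.

Reading the drawing, partner A is a six-membered ring holding one oxygen, with a ring carbonyl next to that oxygen. C1 stands beside the ring carbonyl and carries the ester group. C8 is the ring carbon bonded to the ring oxygen, and C4 and C7 link C1 to C8. In partner B, C6 carries the methyl group and C9 carries the aldehyde group. Two bonds form, C1-C9 and C8-C6, and C1 ends up as a quaternary carbon. In the product C4-C7 rises to a double bond, C1-C4 drops to a single bond, C7-C8 drops to a single bond and C9-C6 drops to a single bond.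

The forecaster mistakenly reasoned that C8 was the more nucleophilic end because the ring oxygen activated it; in fact that oxygen's donation enriches C7 and C1, and C8 is the electrophilic end of the diene. To the forecaster, C6 looked like the more accessible electrophilic site. The forecaster expected C8-C6 to be the shorter and more advanced bond at the transition state. It expected C1-C9 to lag because a quaternary center beside an ester group should be costly to form. The forecaster concluded from its barrier and the exothermicity it pictured that the transition state should be central.

Now the saddle point itself. The calculation locates it with a single imaginary frequency of 533i cm-1. Take the bond at the ester end, where the optimised structure has a C1-C9 distance of 2.46 Å at the transition state. The forecast of 2.50 Å for C1-C9 is 0.04 Å longer than the calculated value and counts as a hit. At the ring-oxygen end the computed geometry shows a C8-C6 distance of 1.99 Å. The forecast of 2.12 Å for C8-C6 is 0.13 Å longer than the calculated value and counts as a hit. For scale, the two new bonds finish at a C1-C9 distance of 1.58 Å at the product end of the path and a C8-C6 distance of 1.55 Å.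

Next the bonding. Charges are IAO charges and bond orders are Wiberg bond orders in the IAO basis, at B3LYP-D3(BJ)/def2-SVP. The saddle point carries a C1-C9 bond order of 0.25 at the transition state and a C8-C6 bond order of 0.50. Around the ring the structure has a C1-C4 bond order of 1.34, a C7-C8 bond order of 1.28 and a C4-C7 bond order of 1.51. On the side of partner B comes a C9-C6 bond order of 1.36. In terms of progress, C1-C9 has covered 27% of the way to its product bond order, and C8-C6 has covered 51% of the way to its product bond order. On average the two forming bonds stand at 39% of their change in bond order. The blind forecast that the transition state would be central does not hold: this is an early transition state. Between the two bonds, at the transition state, C8-C6 is further along than C1-C9, with a synchronicity of 0.69 at the transition state. Of the stretching of the two forming bonds in the imaginary mode, C8-C6 makes up 86%. The path runs in one stage. On the question of charge, the saddle point shows a net charge of 0.00 e on partner A at the transition state and a net charge of 0.00 e on partner B at the transition state.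

That leaves the energies. Barriers are counted from the complex of the two partners; unless something else is named they are given in enthalpy, in the gas phase, at B3LYP-D3(BJ)/def2-TZVP//B3LYP-D3(BJ)/def2-SVP. On the frontier orbitals, the gap from the HOMO of partner A to the LUMO of partner B at B3LYP-D3(BJ)/def2-SVP, 5.2 eV, is larger than the gap from the HOMO of partner B to the LUMO of partner A at B3LYP-D3(BJ)/def2-SVP, 4.5 eV. Getting both partners into shape has a price: the electronic distortion energy of partner B at B3LYP-D3(BJ)/def2-SVP in the gas phase, 14.6 kcal/mol, is smaller than that of partner A, 24.2 kcal/mol. Against this stands an electronic interaction energy of -25.8 kcal/mol between the two distorted partners at the transition state at B3LYP-D3(BJ)/def2-SVP in the gas phase. The 24.2 kcal/mol of electronic energy to distort partner A, the 14.6 kcal/mol of electronic energy to distort partner B and the electronic interaction energy of -25.8 kcal/mol between them add up to the barrier of 13.0 kcal/mol in electronic energy above the separated molecules at B3LYP-D3(BJ)/def2-SVP in the gas phase. For the step from end to end there is a reaction energy in enthalpy between the minima at the two ends of the path at B3LYP-D3(BJ)/def2-TZVP//B3LYP-D3(BJ)/def2-SVP in the gas phase that comes to -5.2 kcal/mol. Last comes the climb itself, where the calculation arrives at a barrier in enthalpy above the complex of the two partners at B3LYP-D3(BJ)/def2-TZVP//B3LYP-D3(BJ)/def2-SVP in the gas phase that comes to 24.5 kcal/mol. The blind forecast of 26.0 kcal/mol for the barrier in enthalpy above the complex of the two partners at B3LYP-D3(BJ)/def2-TZVP//B3LYP-D3(BJ)/def2-SVP in the gas phase lies 1.5 kcal/mol over the calculated value and counts as a hit. On the same geometries the more reliable ωB97M-V/def2-TZVP puts this step's reaction energy about 14 kcal/mol lower than B3LYP-D3(BJ)/def2-TZVP does, which would make it about -19 kcal/mol in enthalpy.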